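What does the barrier of the step below read in two kinds of calculation on one set of geometries, and what is to be allowed for on a next step of its class? The step is `CC(C)(C)[C:1]#[N+:3][CH-:5]/[C:8](C)=[N:6]/C>>CC(C)(C)[c:1]1[n:6](C)[c:8](C)[cH:5][n:3]1`, and in its reactant a tert-butyl group sits on C1, one hydrogen on C5, a methyl group on C8 and a second methyl group on N6. As drawn, from left to right, this step is a ring closure of a C-imidoyl nitrile ylide to an imidazole. The reactant `C/[N:6]=[C:8](\C)[CH-:5][N+:3]#[C:1]C(C)(C)C` is an open chain that runs C1, N3, C5, C8, N6. C1 is triple-bonded to N3, which carries the formal positive charge. N3 is singly bonded to C5, which carries the formal negative charge. C5 is singly bonded to C8, and C8 is double-bonded to N6. The two formal charges stand on neighbouring atoms, and the molecule as a whole is neutral. The two ends of the chain are C1 and N6, and the step joins them: C1-N6 forms, and it is the one new bond of the step. Three bonds of the chain change their order. C5-C8 rises to a double bond. C8-N6 drops to a single bond. C1-N3, a triple bond in the reactant, is a double bond in the product when the ring is drawn with alternating bonds. The product `C[c:8]1[cH:5][n:3][c:1](C(C)(C)C)[n:6]1C` is a neutral five-membered ring closed by C1-N6, in which N6 bears three bonds, to C1, to C8 and to its methyl group, and C1 stands between the two ring nitrogens with its tert-butyl group.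
Geometries from B3LYP-D3(BJ)/def2-SVP; on them electronic energies in the gas phase, barriers from the reactant at its lowest located minimum. This step's barrier reads 1.6 kcal/mol at M06-2X/def2-TZVP and 0.5 kcal/mol at ωB97M-V/def2-TZVP, a move by -1.1 kcal/mol. Eight of ten of the 42 steps of its class computed alike show a move between -1.8 kcal/mol and +0.9 kcal/mol, with a median of -1.4 kcal/mol: this step lies inside that span. In eight of ten or more of these steps the class's median, added to the barrier at M06-2X/def2-TZVP, gave the barrier at ωB97M-V/def2-TZVP to within 2.3 kcal/mol: on a next step of the class computed alike allow for that much. On this step itself 1.6 kcal/mol with the median added gives 0.2 kcal/mol, 0.3 kcal/mol from the 0.5 kcal/mol at ωB97M-V/def2-TZVP: within that allowance; taken as it is, the barrier at M06-2X/def2-TZVP misses that at ωB97M-V/def2-TZVP by 1.1 kcal/mol; this step is itself among the 42 steps counted.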